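Read from left to right, `CC[C:6]#[N+:9][N-:8]/[C:4](C1CC1)=[N:3]/C>>CC[c:6]1[n:9][n:8][c:4](C2CC2)[n:3]1C` has one bond to make, C6-N3, and no bond drawn as broken. C6 carries the ethyl group and stands in a triple bond to N9, which bears a formal positive charge. N8 bears the formal negative charge and is joined to C4, which carries the cyclopropyl group and a double bond to N3, the nitrogen with the methyl group. The chain from C6 to N3 closes on itself. The product `CCc1nnc(C2CC2)n1C` has a five-membered ring, and that ring takes the place of the triple bond and the double bond of the open chain.

As drawn, from left to right, this step is a ring closure of an N-imidoyl nitrile imine to a 4H-1,2,4-triazole.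

Three questions stand open. How high is the barrier of this closure? How far does that number move when the kind of energy changes? How far does it move when the level changes on the same geometries?

A barrier needs a convention before it can be quoted. Unless something else is named, an energy here is an electronic energy at ωB97M-V/def2-TZVP on geometries from B3LYP-D3(BJ)/def2-SVP in the gas phase and a barrier is counted from the reactant at its lowest located minimum. For the closure of C6-N3, the calculation gives a barrier of 3.0 kcal/mol at ωB97M-V/def2-TZVP//B3LYP-D3(BJ)/def2-SVP in the gas phase, in electronic energy, above the reactant at its lowest located minimum.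

The bare electronic energy is the starting point. Zero-point energy is the vibrational energy that a molecule retains even in its lowest quantum state. With that term, the same saddle point has a barrier of 2.6 kcal/mol at ωB97M-V/def2-TZVP//B3LYP-D3(BJ)/def2-SVP in the gas phase, in electronic energy with zero-point energy, above the reactant at its lowest located minimum. Enthalpy comes next, and it brings a barrier of 2.0 kcal/mol at ωB97M-V/def2-TZVP//B3LYP-D3(BJ)/def2-SVP in the gas phase, in enthalpy, above the reactant at its lowest located minimum. Free energy brings a barrier of 3.7 kcal/mol at ωB97M-V/def2-TZVP//B3LYP-D3(BJ)/def2-SVP in the gas phase, in free energy (harmonic, 1 atm), above the reactant at its lowest located minimum. The treatment of the low modes is a further choice, and it brings a barrier of 3.3 kcal/mol at ωB97M-V/def2-TZVP//B3LYP-D3(BJ)/def2-SVP in the gas phase, in free energy (low modes after Grimme, 1 atm), above the reactant at its lowest located minimum. The standard state is the remaining choice. The harmonic treatment then gives a barrier of 3.7 kcal/mol at ωB97M-V/def2-TZVP//B3LYP-D3(BJ)/def2-SVP in the gas phase, in free energy (harmonic, 1 M), above the reactant at its lowest located minimum. The treatment of the low modes then gives a barrier of 3.3 kcal/mol at ωB97M-V/def2-TZVP//B3LYP-D3(BJ)/def2-SVP in the gas phase, in free energy (low modes after Grimme, 1 M), above the reactant at its lowest located minimum.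

A second comparison starts from the level that produced the geometries. The barrier, counted from the reactant at its lowest located minimum, moves by 1.0 kcal/mol when enthalpy takes the place of electronic energy at B3LYP-D3(BJ)/def2-SVP in the gas phase: the two values count as about the same. The barrier, counted from the reactant at its lowest located minimum, moves by 0.3 kcal/mol when free energy (low modes after Grimme, 1 M) takes the place of electronic energy at B3LYP-D3(BJ)/def2-SVP in the gas phase: the two values count as about the same.

The geometries can also stay fixed while the electronic energy is evaluated anew. With the saddle point and the minima on both sides kept as optimised at B3LYP-D3(BJ)/def2-SVP, the barrier in electronic energy above the reactant at its lowest located minimum in the gas phase comes to 4.0 kcal/mol at B3LYP-D3(BJ)/def2-SVP, 4.5 kcal/mol at B3LYP/6-31G(d), 4.6 kcal/mol at M06-2X/6-31G(d), 3.9 kcal/mol at ωB97X-D/def2-SVP and 3.0 kcal/mol at ωB97M-V/def2-TZVP. Three shifts belong beside these values. With B3LYP-D3(BJ)/def2-SVP as the reference, B3LYP/6-31G(d)//B3LYP-D3(BJ)/def2-SVP moves the barrier, counted from the reactant at its lowest located minimum, by no more than 0.5 kcal/mol, in electronic energy in the gas phase: the two values count as about the same. With B3LYP-D3(BJ)/def2-SVP as the reference, M06-2X/6-31G(d)//B3LYP-D3(BJ)/def2-SVP moves the barrier, counted from the reactant at its lowest located minimum, by no more than 0.6 kcal/mol, in electronic energy in the gas phase: the two values count as about the same. With B3LYP-D3(BJ)/def2-SVP as the reference, ωB97X-D/def2-SVP//B3LYP-D3(BJ)/def2-SVP moves the barrier, counted from the reactant at its lowest located minimum, by no more than 0.1 kcal/mol, in electronic energy in the gas phase: the two values count as about the same.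

The closure ends in the ring. The step has a -63.8 kcal/mol reaction energy at ωB97M-V/def2-TZVP//B3LYP-D3(BJ)/def2-SVP in the gas phase, in electronic energy, between the minima at the two ends of the path. It also has a -56.5 kcal/mol reaction energy at B3LYP-D3(BJ)/def2-SVP in the gas phase, in electronic energy, between the minima at the two ends of the path.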